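Which bonds have to be made and broken in `CC[C:2](=[CH2:5])[N-:4][N+:7]#[C:3]c1ccccc1>>CC[C:2]1=[N:4][N:7]=[C:3](c2ccccc2)[CH2:5]1`?

The step drawn here, read from left to right, is a 1,5-electrocyclisation of an N-vinyl nitrile imine.

One bond has to be made, C3-C5, and no bond is broken outright. C3 is the carbon of the triple bond in the reactant, and C5 is the methylene end of the vinyl group. These two atoms stand at opposite ends of a chain of five atoms, running C5, C2, N4, N7, C3, so a new bond C3-C5 closes that chain on itself.

What happens to the bonds that stay? C2-C5 is a double bond in the reactant and drops to a single bond. N4-C2 is a single bond in the reactant and rises to a double bond. C3-N7 is drawn as a triple bond in the reactant and as a double bond in the product. N4-N7 is drawn as a single bond on both sides of the arrow.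

What sits at the reacting atoms in the reactant? C2 carries an ethyl group as well as its bonds to C5 and N4. C5 carries two hydrogens. C3 carries a phenyl group. N4 bears a formal negative charge and N7 a formal positive charge, and these two nitrogens are joined to each other, which leaves the molecule neutral overall.

What is new in the product? It holds a five-membered ring of three carbons and two adjacent nitrogens, and both formal charges are gone. C2 keeps the ethyl group and C3 the phenyl group, and C5 is now a ring methylene between them.

Gas phase, electronic energies, barriers from the reactant at its lowest located minimum; the geometries come from B3LYP-D3(BJ)/def2-SVP.

From M06-2X/def2-TZVP to ωB97M-V/def2-TZVP this step's barrier goes from 18.4 kcal/mol to 13.5 kcal/mol: by -4.9 kcal/mol.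

Its class, 99 steps computed alike, has a median of -4.1 kcal/mol for that change, with eight of ten from -5.1 kcal/mol to -3.7 kcal/mol: this step lies inside that span.

A next step of this class computed alike: its barrier at M06-2X/def2-TZVP plus the class's median, give or take 1.0 kcal/mol, is what to expect at ωB97M-V/def2-TZVP: it held in eight of ten or more of these steps.

This step's own sum, 14.3 kcal/mol, misses its barrier at ωB97M-V/def2-TZVP by 0.8 kcal/mol: within the allowance; with nothing added the two barriers lie 4.9 kcal/mol apart; this step is itself among the 99 steps counted.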